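Reading this as a synthetic chemist, I start with what the forecaster had in hand. The forecaster could see the two structures, the bonds that change, the level and the medium, but could see none of the calculation's numbers. The step as drawn is `CCO/[C:5]([CH3:3])=[CH:4]/[CH:2]=[O:8]>>CCO[C:5](=[CH2:3])/[CH:4]=[CH:2]\[OH:8]`. As drawn, from left to right, this step is a [1,5] sigmatropic shift of hydrogen from a methyl group, cis to the carbonyl group, to the oxygen of an enone or enal, giving a dienol.

H3 is one of the hydrogens on the methyl carbon C3, which is bonded to C5. C5 also carries the ethoxy group and is double-bonded to C4. C4 is joined to C2, the aldehyde carbon, and O8 is double-bonded to C2. On the way to the product, H3-C3 breaks and H3-O8 forms. C3-C5 and C4-C2 each rise to a double bond, while C5-C4 and C2-O8 each drop to a single bond.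

The forecaster reasoned that the ethoxy oxygen would feed into the aldehyde through the alkene and steady the reactant. It reasoned that the product would give up the carbonyl group for a hydroxyl group, and that the step would run uphill. The forecaster argued that the hydrogen would have to be shared between a carbon and an oxygen while the carbon chain bent to bring its ends together. Both costs should add to the barrier. The forecaster concluded that the transition state would come late and look like the product. It expected H3 to have moved a good way from C3 and to stand already fairly close to O8.

For a synthetic chemist the energies come next. Here the level is ωB97X-D/def2-SVP//B3LYP-D3(BJ)/def2-SVP in the gas phase, energies are told in electronic energy and a barrier is measured from the reactant at its lowest located minimum, save where something else is named. Between the two ends of the step the calculation places a reaction energy of 9.7 kcal/mol at ωB97X-D/def2-SVP//B3LYP-D3(BJ)/def2-SVP in the gas phase, in electronic energy, between the reactant and the product, each at its lowest located minimum. Next comes the climb itself. Keeping the structures of the saddle point and of the minima on both sides as B3LYP-D3(BJ)/def2-SVP gave them, the barrier in electronic energy above the reactant at its lowest located minimum in the gas phase is 28.3 kcal/mol at B3LYP-D3(BJ)/def2-SVP, 32.5 kcal/mol at B3LYP/6-31G(d), 29.2 kcal/mol at B3LYP-D3(BJ)/def2-TZVP, 30.2 kcal/mol at M06-2X/def2-TZVP and 30.0 kcal/mol at ωB97X-D/def2-SVP. The blind forecast of 40.0 kcal/mol for the barrier in electronic energy above the reactant at its lowest located minimum at ωB97X-D/def2-SVP//B3LYP-D3(BJ)/def2-SVP in the gas phase proved 10.0 kcal/mol too high.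

As for the shape of the climb, the path has a single stage.

Now the moving hydrogen, starting at its carbon end. The optimised structures have H3-C3 measuring 1.10 Å at the reactant end of the path and H3-C3 measuring 1.44 Å at the transition state. The forecast of 1.42 Å for H3-C3 proved 0.02 Å too short, which counts as a hit. On the oxygen side, the structures give H3-O8 measuring 0.98 Å at the product end of the path and H3-O8 measuring 1.22 Å at the transition state. Here the verdict reads plainly: the forecast of 1.28 Å for H3-O8 proved 0.06 Å too long, which counts as a hit.

Lengths tell only part of what a chemist wants from this structure, and the bonding comes next. By bond order is meant the Wiberg bond order in the IAO basis, by charge the IAO charge, at B3LYP-D3(BJ)/def2-SVP. The two bonds to hydrogen show H3-O8 with a bond order of 0.45 at the transition state and H3-C3 with a bond order of 0.41. Along the carbon chain the same structure has C3-C5 with a bond order of 1.34, C4-C2 with a bond order of 1.45 and C5-C4 with a bond order of 1.26. The carbon-oxygen link shows C2-O8 with a bond order of 1.41.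

The charges belong to the same two points of the path. The moving hydrogen has 0.17 e on H3 at the reactant end of the path and 0.27 e on H3 at the transition state. The methyl carbon has -0.40 e on C3 at the reactant end of the path and -0.49 e on C3 at the transition state. The oxygen has -0.43 e on O8 at the reactant end of the path and -0.43 e on O8 at the transition state.

How far have the two bonds to hydrogen come? H3-C3 stands at 59% of its change in bond order, and H3-O8 stands at 55% of its change in bond order. On average the two forming and breaking bonds stand at 57% of their change in bond order. At the transition state, H3-C3 and H3-O8 are about equally far along. That leaves the place of the saddle point on the path: the blind forecast that the transition state would be late does not hold: the saddle point is central.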